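`[N-:5]=[N+:2]=[O:7].C[C:6](C1OCCO1)=[CH2:3]`

Own notes on this step. C6 carries a methyl group and a saturated five-membered ring with two oxygens, attached through the carbon between those oxygens, while its double-bond partner C3 is a plain methylene end. The other reacting atoms belong to an open three-atom chain: terminal N5, central N2, terminal O7. The step as drawn: `[N-:5]=[N+:2]=[O:7].C[C:6](C1OCCO1)=[CH2:3]>>C[C@:6]1(C2OCCO2)[N:5]=[N:2][O:7][CH2:3]1`.

The step drawn here, read from left to right, is a 1,3-dipolar cycloaddition of nitrous oxide to an alkene.

On the left stand two separate molecules. One is nitrous oxide, `[N-:5]=[N+:2]=[O:7]`, drawn with a formal negative charge on N5, a formal positive charge on N2, and O7 double-bonded to N2. The other is the alkene `[CH2:3]=[C:6](C)C1OCCO1`, with its double bond between C3 and C6. On the right stands one molecule, `C[C@@:6]1(C2OCCO2)[CH2:3][O:7][N:2]=[N:5]1`, with a new five-membered ring of C6, N5, N2, O7 and C3 and no formal charges; a double bond joins N5 and N2 inside that ring. Two bonds are new: O7-C3 forms at the methylene end, and N5-C6 forms at the substituted carbon. O7-N2 drops to a single bond, and C3-C6 drops to a single bond. C6 now bears the methyl group, the ring with two oxygens, N5 and C3, and is drawn with one configuration.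

By reaction energy is meant the difference between the separate, relaxed molecules of the two sides; the two levels differ in how the energy is computed, not in the structures: the geometries are those of B3LYP-D3(BJ)/def2-SVP; all energies are electronic energies in the gas phase. This step's reaction energy reads -9.7 kcal/mol at B3LYP-D3(BJ)/def2-SVP and -5.1 kcal/mol at B3LYP-D3(BJ)/def2-TZVP: a shift of +4.6 kcal/mol. Among the 284 steps counted for this class, the same change of level shifts the reaction energy by +4.0 kcal/mol in the median, by +3.4 kcal/mol to +4.7 kcal/mol in eight of ten; this step, one of those counted, lies inside that span. With a further step of this class in hand, the reaction energy at B3LYP-D3(BJ)/def2-TZVP is estimated as the one at B3LYP-D3(BJ)/def2-SVP plus 4.0 kcal/mol; 0.7 kcal/mol is the margin, as far as that span reaches from the median; the margin is on the shift between the two levels alone, not on how accurate either level is. On this step: -9.7 kcal/mol plus 4.0 kcal/mol gives -5.7 kcal/mol; the calculation at B3LYP-D3(BJ)/def2-TZVP has -5.1 kcal/mol; the difference, 0.6 kcal/mol, is inside the margin; the rule aside, 4.6 kcal/mol separates the value at B3LYP-D3(BJ)/def2-SVP from the value at B3LYP-D3(BJ)/def2-TZVP.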